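Which groups sit on or next to the reacting atoms? The drawing has them all: `C[C@H:9]([CH3:7])[S@:4](c1ccc(OC(F)(F)F)cc1)=[O:2]>>C[CH:9]=[CH2:7].FC(F)(F)Oc1ccc([S:4][OH:2])cc1`.

The step drawn here, read from left to right, is a sulfoxide syn elimination.

What stands on the sulfur? S4 carries three partners in the reactant: O2 through a double bond, C9, and a benzene ring. The ring position opposite S4 bears a trifluoromethoxy group.

What stands on the carbon next to it? C9 carries one hydrogen and two methyl groups, and with these it forms an isopropyl group on S4. Only one of the two methyl carbons has a label, C7, and H7 is one of its three hydrogens.

What lies on the right of the arrow? There are two molecules. One is propene, built from C9, C7 and the unlabelled methyl carbon. The other is a sulfenic acid, in which S4 is singly bonded to O2 and O2 bears the former H7.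

Which bonds change between the named atoms? H7-C7 breaks and H7-O2 forms, as H7 passes from C7 to O2. C9-S4 breaks, and this parts the three-carbon unit from the sulfur. C7-C9 rises to a double bond. The sulfur-oxygen bond is drawn double on the left and single on the right.

What else does the drawing mark? The reactant carries a defined configuration at S4, and the sulfur of the product has no such mark. No atom on either side bears a formal charge.

A barrier is counted from the reactant at its lowest located minimum; the level is B3LYP-D3(BJ)/def2-SVP throughout, and the kind of energy is electronic; every structure stays as optimised in the gas phase; a solvent model changes the energy alone. The barrier of this step is 22.3 kcal/mol in the gas phase, 23.4 kcal/mol in a conductor-like polarizable continuum model of toluene, a shift of +1.1 kcal/mol with the change of medium. Taking the 106 counted steps of the class together, the median shift of the barrier is +1.1 kcal/mol; eight of ten lie between +0.4 kcal/mol and +1.6 kcal/mol; this step, itself counted, lies within that span. For a further step that belongs to this class, the estimate of the barrier in the conductor-like model of toluene is the value in the gas phase plus 1.1 kcal/mol; that estimate has a margin of 0.7 kcal/mol (so far does the span reach from its median); that margin is on the change of medium alone; with 0.7 kcal/mol of margin on 1.1 kcal/mol, eight cases of ten share the sign of the shift, while its size runs from +0.4 kcal/mol to +1.6 kcal/mol. For the step at hand, 22.3 kcal/mol plus 1.1 kcal/mol gives 23.4 kcal/mol, the very value computed in the conductor-like model of toluene, to the tenth; the barrier in the gas phase, left as it is, lies 1.1 kcal/mol from the value computed in the conductor-like model of toluene. With the geometries unchanged, a better level, ωB97M-V/def2-TZVP, gives this step a gas-phase barrier of 34.9 kcal/mol.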